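`[H]/[N:2]=[CH:8]\C.O=[CH:3][NH:4]O`

Which four atoms make up the ring in which the bonds change at the saddle point? They are C8, N2, N4 and C3, labelled in this reaction: `[H]/[N:2]=[CH:8]\C.O=[CH:3][NH:4]O>>C[C@@H:8]([NH:2][NH:4]O)[CH:3]=O`. A carbon-carbon bond forms, a nitrogen-nitrogen bond forms, a carbon-nitrogen bond breaks and a carbon-nitrogen double bond becomes a single bond: this pattern the step shares with the other members of its class, steps that start from two molecules, all from a public data set, all recomputed at one level. The sorting looks at the changing bonds and at which of them share an atom, at nothing beyond in the molecules; the members hold up to 10 non-hydrogen atoms.

What are the two molecules? The first is an imine: N2 is double-bonded to C8 and bears one hydrogen, and C8 bears a methyl group and one hydrogen. The second is a formamide with a hydroxyl group on its nitrogen: C3 bears the carbonyl oxygen and one hydrogen, and N4, joined to C3, bears the hydroxyl group and one hydrogen.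

Which bonds change between these atoms? Each side of the ring at the saddle point is a changing bond. C8-C3 forms and joins the imine carbon to the carbonyl carbon. N2-N4 forms and joins the two nitrogens. N4-C3 breaks, which separates the carbonyl carbon from its nitrogen. C8-N2 drops to a single bond.

What does each reacting atom bear in the product? C8 bears the formyl group made up of C3, its oxygen and its hydrogen, along with the methyl group, one hydrogen and N2, and it is a stereocentre as drawn. N2 bears one hydrogen and N4, and N4 bears one hydrogen and the hydroxyl group.

In this class two molecules meet at the saddle point; its barriers here are measured from the separated molecules, at B3LYP-D3(BJ)/def2-SVP, gas phase, on that level's own geometries and harmonic frequencies. A barrier with zero-point energy is the electronic barrier plus the change in the energy that vibrations retain at absolute zero. This step's barrier is 62.7 kcal/mol in electronic energy and 64.4 kcal/mol with zero-point energy: a correction of +1.7 kcal/mol. +0.7 kcal/mol is the median correction over 44 of the class's steps, and 0.0 kcal/mol to +1.3 kcal/mol holds four in five of them; the step told here lies over that range. On a further step of the class add 0.7 kcal/mol to the electronic barrier and keep a margin of 0.7 kcal/mol: that held in at least four of five counted steps. On this step the rule predicts 63.4 kcal/mol, the calculation finds 64.4 kcal/mol, 1.0 kcal/mol away, outside the margin.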